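What the forecaster could see in this case was the pair of structures, the bonds that change, the level and the medium of the calculation, and the questions asked of it; what it could not see was any number from that calculation. The drawn reaction is the whole of the evidence at this stage: `CCC[C:4](=[CH2:5])[CH2:8][S:6][C:2]#[N:1]>>CCC[C:4]([CH2:5][N:1]=[C:2]=[S:6])=[CH2:8]`.

As drawn, from left to right, this step is a [3,3]-sigmatropic rearrangement of an allylic cyanate or thiocyanate to an isocyanate or isothiocyanate.

Reading the drawing atom by atom sets out what has to happen. On the left, C8 is a methylene carbon bonded to the sulfur S6 and to C4. C4 carries the propyl chain and is double-bonded to the terminal methylene carbon C5. S6 is also bonded to C2, and C2 is triple-bonded to N1, so the cyano group hangs from sulfur with its nitrogen at the far end. On the right, that nitrogen is bonded to C5, the atoms N1, C2 and S6 make up a cumulated unit that ends in sulfur, and the double bond of the three-carbon unit stands between C4 and C8. Two bonds are therefore at stake as drawn: N1-C5 forms and S6-C8 breaks. The drawing also asks for changes in the bonds between them: C4-C5 drops to a single bond, C8-C4 rises to a double bond, C2-S6 rises to a double bond, and N1-C2 drops to a double bond. The propyl chain stands outside this set of six atoms.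

The forecaster reasoned that the propyl chain on C4 would lend some electron density to the allyl fragment and would lower the barrier slightly. It argued that the isothiocyanate linkage should be the more stable one, and that the transition state should therefore not be late. The forecaster judged that the sulfur-carbon bond would have to stretch before the nitrogen could engage. It concluded that the transition state should be central, with S6-C8 clearly elongated and N1-C5 still above its final length. The forecaster judged the free-energy barrier from allylic rearrangements of this kind.

The calculation can now be followed from the geometry to the bonding and on to the energy. Start with the sulfur-carbon bond that breaks, where the computed path runs from an S6-C8 distance of 1.87 Å at the reactant end of the path to an S6-C8 distance of 2.59 Å at the transition state. The forecast of 2.45 Å for S6-C8 proved 0.14 Å too short, which counts as a hit. The new bond to nitrogen settles at an N1-C5 distance of 1.43 Å at the product end of the path, and the optimised transition state holds it at an N1-C5 distance of 2.16 Å at the transition state. The forecast of 2.15 Å for N1-C5 proved 0.01 Å too short, which counts as a hit.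

Lengths alone leave open how much bonding remains across those two gaps. By bond order is meant the Wiberg bond order in the IAO basis, by charge the IAO charge, at B3LYP-D3(BJ)/def2-SVP. On that measure the two reacting bonds show a bond order of 0.30 for N1-C5 at the transition state and a bond order of 0.33 for S6-C8. Within the unit derived from the cyano group, the same structure has a bond order of 1.51 for C2-S6 and a bond order of 2.41 for N1-C2. The three-carbon unit has a bond order of 1.49 for C8-C4 and a bond order of 1.42 for C4-C5. Set against the ends of the path, N1-C5 has covered 30% of the way to its product bond order, and S6-C8 has covered 65% of the way to its product bond order. The two forming and breaking bonds have made 48% of their change in bond order on average. The blind forecast that the transition state would be central holds: the transition state is central. Comparing the two reacting bonds, at the transition state, S6-C8 is further along than N1-C5. The path runs in one stage.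

The next item is sulfur, with S6 with a charge of 0.22 e at the reactant end of the path set beside S6 with a charge of -0.01 e at the transition state. The nitrogen terminus has N1 with a charge of -0.23 e at the reactant end of the path set beside N1 with a charge of -0.30 e at the transition state.

What remains is the energy of the step. What follows is free energy (harmonic, 1 M) at B3LYP-D3(BJ)/def2-TZVP on geometries from B3LYP-D3(BJ)/def2-SVP in the gas phase, with each barrier counted from the reactant at its lowest located minimum, wherever nothing else is named. The overall balance is a reaction energy that comes to -6.0 kcal/mol between the reactant and the product, each at its lowest located minimum, in free energy (harmonic, 1 M) at B3LYP-D3(BJ)/def2-TZVP//B3LYP-D3(BJ)/def2-SVP in the gas phase. The medium comes in next. The barrier, counted from the reactant at its lowest located minimum, moves by 0.5 kcal/mol on the way from the gas phase into the SMD (solvation model based on density) continuum model of acetonitrile, at B3LYP-D3(BJ)/def2-SVP, in electronic energy: the two values count as about the same. The barrier, counted from the reactant at its lowest located minimum, moves by 0.8 kcal/mol on the way from the gas phase into the SMD (solvation model based on density) continuum model of toluene, at B3LYP-D3(BJ)/def2-SVP, in electronic energy: the two values count as about the same. The last question is the height of the barrier across methods. Keeping the structures of the saddle point and of the minima on both sides as B3LYP-D3(BJ)/def2-SVP gave them, the barrier in free energy (harmonic, 1 M) above the reactant at its lowest located minimum in the gas phase is 19.4 kcal/mol at B3LYP-D3(BJ)/def2-SVP, 27.2 kcal/mol at M06-2X/def2-TZVP, 22.8 kcal/mol at PBE0-D3(BJ)/def2-SVP, 26.9 kcal/mol at ωB97X-D/6-311+G(d,p) and 20.6 kcal/mol at B3LYP-D3(BJ)/def2-TZVP. The blind forecast of 26.0 kcal/mol for the barrier in free energy (harmonic, 1 M) above the reactant at its lowest located minimum at B3LYP-D3(BJ)/def2-TZVP//B3LYP-D3(BJ)/def2-SVP in the gas phase proved 5.4 kcal/mol too high.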